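`C[C:1]1=[C:9](c2ccco2)[CH2:8][CH:4]=[CH:10][CH2:5]1>>C[c:1]1[c:9](-c2ccco2)[cH:8][cH:4][cH:10][cH:5]1.[H][H]`

`C[C:1]1=[C:9](Oc2ccccc2)[CH2:8][CH:4]=[CH:10][CH2:5]1>>C[c:1]1[c:9](Oc2ccccc2)[cH:8][cH:4][cH:10][cH:5]1.[H][H]`

The two reactions drawn here belong to one class: read from left to right, each is a loss of dihydrogen from a cyclohexa-1,4-diene to an arene.

The single change between the two structures is the group on C9: a furan ring joined through the carbon next to its ring oxygen in the 2-furyl member, a phenoxy group joined through its oxygen in the phenoxy member. The rest of the two reactants is the same. Each is a six-membered carbocycle, with the ring running C1, C9, C8, C4, C10, C5 and back to C1. C1 carries a methyl group. The ring double bonds lie between C1 and C9 and between C4 and C10, and the two methylene carbons, C8 and C5, stand across the ring from each other. In both members the carbon-hydrogen bonds H8-C8 and C5-H5 break, one on each methylene carbon, and H8-H5 forms between the two departing hydrogens. The changed group stands on an atom that takes part in none of these three bonds: C9 is directly bonded to C8, the carbon that gives up H8, and to C1, which stands between C9 and C5. The products are dihydrogen and, in each member, a benzene ring that keeps the methyl group on C1 and the changed group on C9, on neighbouring ring atoms.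

At 1.0 kcal/mol or less a gap counts as too close to call; the barriers are told in electronic energy, in the gas phase; the geometries come from B3LYP-D3(BJ)/def2-SVP for both levels; either member's barrier starts from the reactant at its lowest located minimum. At B3LYP-D3(BJ)/def2-SVP one finds a barrier of 45.9 kcal/mol for the 2-furyl member and of 48.3 kcal/mol for the phenoxy member; the gap is 2.4 kcal/mol, and the lower barrier is the 2-furyl member's. The barriers at ωB97M-V/def2-TZVP are 49.5 kcal/mol for the 2-furyl member and 52.2 kcal/mol for the phenoxy member; the 2-furyl member's is the lower by 2.7 kcal/mol. The change from B3LYP-D3(BJ)/def2-SVP to ωB97M-V/def2-TZVP moves the 2-furyl member's barrier by +3.6 kcal/mol and the phenoxy member's by +3.9 kcal/mol; the gap between the two, counted as the phenoxy member's barrier less the 2-furyl member's, changes from +2.4 kcal/mol to +2.7 kcal/mol, by 0.3 kcal/mol. Over 107 counted pairs, made of 71 reactions of this class, the sizes of the moves have these medians: 3.6 kcal/mol for a barrier, 0.2 kcal/mol for a gap; for eight of ten gaps the move is 0.4 kcal/mol or less; among the 45 pairs with a called gap at B3LYP-D3(BJ)/def2-SVP the order is the same at ωB97M-V/def2-TZVP for 40, the other way round for none and too close to call for 5; the count holds this pair too. For a further pair of this class, the estimate of the gap at ωB97M-V/def2-TZVP is the gap at B3LYP-D3(BJ)/def2-SVP, to within 0.4 kcal/mol in eight cases of ten; against a gap's 0.2 kcal/mol, a barrier's own median move is 3.6 kcal/mol: twice as much or more; these numbers leave aside how near either level comes to the truth. For this pair the gap's move is 0.3 kcal/mol: within the 0.4 kcal/mol of eight in ten; the order of the two holds, with the 2-furyl member the lower at B3LYP-D3(BJ)/def2-SVP as at ωB97M-V/def2-TZVP.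

How often such an estimate holds was counted on some computed cases of the class; for further cases it may hold less often.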